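`C=[C-:8][N+:3](=[NH2+])[CH-:6]N.C[CH2:1]C`

Start with what sits on the reacting atoms. In `C=[C-:8][N+:3](=[NH2+])[CH-:6]N`, C8 carries a methylene end and C6 carries an amino group. Both carbons hang on N3, which also holds a second nitrogen through a double bond. C8 and C6 are drawn with a negative formal charge, N3 and that second nitrogen with a positive one. The partner is propane, and its reacting atom is the central carbon C1, with two methyl groups on it. The whole reaction as drawn is `C=[C-:8][N+:3](=[NH2+])[CH-:6]N.C[CH2:1]C>>C=[CH:8][N:3](N)[CH:6](N)[CH:1](C)C`.

Two bonds form, C8-H1 and C6-C1, and C1-H1 breaks. The hydrogen moves from C1 to C8, and C1 joins C6, all in the same step. The saddle point and the minima on both sides were optimised at B3LYP-D3(BJ)/def2-SVP, and the other levels are single points on those structures.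

Anyone planning around this step wants to know how high it is, and a barrier is always a barrier at some level. What does the level of the geometry give? What do the other two levels give on the same structures? By how much does each differ from the first?

As for how the heights are counted, barriers are counted from the separated molecules; unless something else is named they are given in electronic energy, in the gas phase, at B3LYP-D3(BJ)/def2-SVP. With the structures as optimised, the calculation gives a barrier of 20.6 kcal/mol in electronic energy above the separated molecules at B3LYP-D3(BJ)/def2-SVP in the gas phase. The first single point brings a barrier of 28.4 kcal/mol in electronic energy above the separated molecules at M06-2X/def2-TZVP//B3LYP-D3(BJ)/def2-SVP in the gas phase. The second single point comes to a barrier of 28.5 kcal/mol in electronic energy above the separated molecules at ωB97M-V/def2-TZVP//B3LYP-D3(BJ)/def2-SVP in the gas phase.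

Now the shifts against the level of the geometry, taken in the same order. In electronic energy in the gas phase, the change from B3LYP-D3(BJ)/def2-SVP to M06-2X/def2-TZVP//B3LYP-D3(BJ)/def2-SVP raises the barrier, counted from the separated molecules, by 7.8 kcal/mol. For the second single point, in electronic energy in the gas phase, the change from B3LYP-D3(BJ)/def2-SVP to ωB97M-V/def2-TZVP//B3LYP-D3(BJ)/def2-SVP raises the barrier, counted from the separated molecules, by 7.9 kcal/mol.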